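Let us put the step on the board and look at it unhurried: `c12cc(ccc1C(/C(=C/c1n(c([N+:7]([O-:9])=O)cn1)C)O2)=O)[O-].C[CH2:2][Br:3]>>C1(=O)/C(Oc2cc([O-])ccc12)=C/c1n(C)c([N+:7]([O:9][CH2:2]C)=O)cn1.[Br-:3]`

The forecaster reasoned at once that the nitro oxygen O9 would be a very poor nucleophile. Its formal negative charge should be offset by the positive nitrogen beside it, and its lone pairs should be bound tightly. The forecaster argued that alkylating O9 would create a high-energy arrangement with no strong bond gained in return. The one help was expected from the remote phenoxide oxygen. The forecaster mistakenly pictured charge flowing from that oxygen through the benzofuranone carbonyl system, the exocyclic alkene and the imidazole ring toward the nitro group, though the alkene is cross-conjugated and resonance carries that charge only as far as the carbonyl oxygen. In that picture, the push and pull should make O9 richer in electrons than the oxygen of a simple nitroarene. Even so the forecaster concluded that the poor nucleophile and the costly product should set a demanding barrier.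

For the transition state, the forecaster reasoned that the step should be strongly endothermic, so substantial carbon-bromine cleavage should mark that structure. It expected a strongly stretched C2-Br3 there. The forecaster thought that oxygen would be a weak donor, so O9-C2 should stay long as well.

What happens here is a substitution of halide by an anion.

We read the drawing once more before we turn to any figure. O9-C2 forms and C2-Br3 breaks, so in the product O9 carries the ethyl group and bromide stands alone as an anion.

Both energies and geometries are those of the neural network potential OrbMol v2.

For the energies, barriers count from the complex of both partners, as gas-phase electronic energy, unless said otherwise.

The calculation gives a 38.9 kcal/mol barrier. The barrier rests on one starting conformer.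

The blind forecast of 38.0 kcal/mol for the barrier was 0.9 kcal/mol too low.

Now we look inside the saddle point. GFN2-xTB gave charges and Wiberg bond orders.

Across the three bonds on our board we read an O9-C2 bond order of 0.51 at the saddle, a C2-Br3 bond order of 0.26 and an N7-O9 bond order of 1.15.

The three atoms of the displacement line up with O9-C2-Br3 at 166° at the saddle.

Between the two partners, the substrate has given up charge at the saddle point, and the bromoethane has taken up charge at the saddle point.

Next we take the distances, and we begin with the bromine side. Bromoethane shows C2-Br3 of length 1.96 Å at the path's start, and the saddle point has C2-Br3 of length 2.72 Å in the transition state.

The guess of 2.55 Å for C2-Br3 came out 0.17 Å too short.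

On the oxygen side we write down an O9-C2 distance of 1.51 Å at the path's end and then an O9-C2 distance of 1.84 Å in the transition structure.

The guess of 1.98 Å for O9-C2 lay 0.14 Å too long. The potential was trained to match ωB97M-V/def2-TZVPD.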